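The reacting atoms and the groups next to them can be read off the reaction as drawn: `C=CC[N+:9](=[CH2:8])[O-:7].CC(=O)O[CH:4]=[CH2:3]>>C=CC[N:9]1[CH2:8][C@@H:4](OC(C)=O)[CH2:3][O:7]1`. As drawn, from left to right, this step is a 1,3-dipolar cycloaddition of a nitrone to an alkene. In the nitrone `C=CC[N+:9](=[CH2:8])[O-:7]` the nitrogen N9 carries a formal positive charge and three substituents: an allyl group, the oxygen O7 with a formal negative charge, and the methylene carbon C8, joined to N9 by a double bond. C8 bears two hydrogens besides that bond. The alkene `[CH2:3]=[CH:4]OC(C)=O` has its double bond between C4 and C3. C4 bears one hydrogen and the oxygen of an acetate group, and C3 is a methylene end with two hydrogens. The carbon-carbon double bond of the allyl group stands unchanged on both sides of the arrow, as does the carbonyl group of the acetate. Two bonds form, C8-C4 and O7-C3, so the carbon end of the nitrone meets the acetate-bearing alkene carbon, and the oxygen end of the nitrone meets the methylene end of the alkene. C8-N9 drops to a single bond, and C4-C3 drops to a single bond. N9-O7 is drawn as a single bond on both sides of the arrow. The transition state is endo, and its reacting atoms form a ring of five atoms. The product `C=CC[N:9]1[CH2:8][C@@H:4](OC(C)=O)[CH2:3][O:7]1` is a saturated ring of five atoms, closed by the new bonds C8-C4 and O7-C3. In it N9 and O7 bear no formal charge, N9 keeps the allyl group, and C4 carries the acetate oxygen as a stereocentre as drawn. Geometries from B3LYP-D3(BJ)/def2-SVP; on them electronic energies in the gas phase, barriers from the separated molecules. This step's barrier reads 6.6 kcal/mol at B3LYP-D3(BJ)/def2-SVP and 12.0 kcal/mol at ωB97M-V/def2-TZVP, a move by +5.4 kcal/mol. In its class, 299 steps computed alike, the same change comes to +5.3 kcal/mol in the median and to between +4.1 kcal/mol and +6.8 kcal/mol in eight of ten: this step lies inside that span. For a next step of this class computed alike: add the class's median to the barrier at B3LYP-D3(BJ)/def2-SVP and allow for 1.5 kcal/mol: so near the sum came to the barrier at ωB97M-V/def2-TZVP in eight of ten or more of these steps. Held against this step: the sum, 11.9 kcal/mol, lies 0.1 kcal/mol from the barrier at ωB97M-V/def2-TZVP, 12.0 kcal/mol: inside the allowance.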